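Look at the two reactants as they are drawn before you think about anything else. One is `C[CH:9]=[CH2:8]`, an alkene whose terminal carbon C8 carries two hydrogens, while the internal carbon C9 carries one hydrogen and a methyl group. The other is `O[CH:5]([OH:3])[CH3:2]`, in which C5 holds two hydroxyl groups, one hydrogen and the methyl carbon C2. One of those hydroxyl groups is O3 with its hydrogen H3. The products are `O[CH:5]=[O:3]` and `C[CH:9]([CH3:8])[CH3:2]`.

Which bonds have to change? You can read four of them straight off the drawings. H3-C8 forms and C2-C9 forms. O3-H3 breaks and C5-C2 breaks. Beside these, C5-O3 rises to a double bond and C9-C8 drops to a single bond. Count the atoms involved: H3, C8, C9, C2, C5 and O3 make a ring of six atoms at the transition state. What is handed to the alkene is a hydrogen at one carbon and a whole methyl group at the other.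

What would you expect from the structures alone? A forecaster who saw no number reasoned that a hydrogen atom is spherical and could bridge two centres with ease. It reasoned that a methyl group could not do this well, since it would have to be bonded weakly to two carbons at once. The forecaster expected the oxygen substituents on C5 to help the carbon-carbon bond break, and it thought the gain in making the acid would help too. The methyl transfer was nevertheless expected to keep the barrier very high. For the geometry, the forecaster expected a long contact between C2 and C9, with the methyl group weakly bonded to either partner. It expected the bond from O3 to H3 to be stretched, and it expected the hydrogen transfer to be the more advanced of the two changes.

Now the saddle point itself. How long are the four bonds there? The calculation gives H3-C8 at 1.16 Å and C2-C9 at 2.45 Å and O3-H3 at 1.60 Å and C5-C2 at 2.00 Å at the transition state. On the new carbon-carbon contact: the forecast of 2.15 Å for C2-C9 was 0.30 Å too short. On the hydroxyl bond: the forecast of 1.30 Å for O3-H3 was 0.30 Å too short.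

How far has each bond come? You need a measure for that, and here the charges are IAO charges and the bond orders are of Wiberg's kind, in the IAO basis, at B3LYP-D3(BJ)/def2-SVP on the data set's geometries. For the hydrogen's two bonds the calculation finds that O3-H3 stands at 79% of its change in bond order at the transition state, and H3-C8 stands at 73% of its change in bond order. For the methyl carbon's two bonds it finds that C5-C2 stands at 45% of its change in bond order, and C2-C9 stands at 33% of its change in bond order. On the hydroxyl bond set against the new carbon-carbon bond: the blind forecast that O3-H3 would be further along than C2-C9 at the transition state holds: at the transition state, C2-C9 is less advanced than O3-H3. The same holds on the alkene side, where at the transition state, C2-C9 is less advanced than H3-C8. Where does the methyl carbon stand in charge? The calculation puts a charge of -0.51 e on C2 at the transition state, next to a charge of 0.33 e on C5. And the ring as a whole? Here on average the four forming and breaking bonds stand at 57% of their change in bond order, and the saddle point is central.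

Only now do you ask about energy. For what follows, the level is B3LYP-D3/TZVP in the gas phase and the energies are given in electronic energy, unless something else is named; a barrier is counted from the separate reactants, each as the data set optimised it on its own. The energies are the RGD1 data set's own, at B3LYP-D3/TZVP; the set assigned the saddle point to this reaction with a trained classifier and reports no path followed from it at a DFT level; bond orders and charges are ours, at B3LYP-D3(BJ)/def2-SVP on the data set's geometries. How high is the climb? The calculation gives a barrier in electronic energy at B3LYP-D3/TZVP in the gas phase (above the separate reactants, each as the data set optimised it on its own) that comes to 71.6 kcal/mol. On that height: the blind forecast of 52.0 kcal/mol for the barrier in electronic energy at B3LYP-D3/TZVP in the gas phase (above the separate reactants, each as the data set optimised it on its own) was 19.6 kcal/mol too low. How do the two sides compare? The calculation gives a reaction energy in electronic energy at B3LYP-D3/TZVP in the gas phase (between the molecules of the two sides, each as the data set optimised it on its own) that comes to -23.0 kcal/mol. For the way back, formic acid and the branched alkane face a reverse barrier of 94.6 kcal/mol in electronic energy at B3LYP-D3/TZVP in the gas phase (above the separate products, each as the data set optimised it on its own). A second calculation, at the more reliable ωB97M-V/def2-TZVP//B3LYP-D3(BJ)/def2-SVP and with each molecule at its lowest located minimum, gives this step a forward barrier of 82.4 kcal/mol.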